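`CC(C)(C)O[C:8]1=[CH:3][CH2:9][CH2:1]1`

The reactant carries one substituent, a tert-butoxy group, joined through its oxygen to a four-membered carbon ring. That oxygen sits on C8, one end of the ring's double bond. The other end, C3, bears one hydrogen. C9 and C1 are methylene carbons, with C9 joined to C3 and C1 joined to C8. The reaction as drawn is `CC(C)(C)O[C:8]1=[CH:3][CH2:9][CH2:1]1>>CC(C)(C)O[C:8]([CH:3]=[CH2:9])=[CH2:1]`.

Reading across the arrow, the two sides hold the same atoms, and no hydrogen changes its carbon. The ring is gone: C9 and C1, neighbours in the reactant, share no bond in the product. C9-C1 breaks. C9-C3 rises to a double bond, and C8-C1 rises to a double bond, while C3-C8 drops to a single bond. Each of the four bonds of the ring thus changes, one by breaking and three in order, and no new bond forms between atoms that were apart in the reactant. The product is an open chain of four carbons, C1, C8, C3, C9, with a double bond at each end and a single bond in the middle. The tert-butoxy group stays on C8, which places it on an inner carbon of the diene, at one end of the single bond C3-C8. C3 keeps its hydrogen. The oxygen and the tert-butyl group stand beside the reacting atoms, and their own bonds stay as drawn. The drawings fix which bonds change; they give no energy. How high is the barrier to breaking C9-C1?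

No structure was relaxed in a solvent: each number there rests on single points at the gas-phase geometries and is set against the gas phase; energies are electronic, at B3LYP-D3(BJ)/def2-SVP, the barrier counted from the minimum at the reactant end of the path; 0.5 kcal/mol or less counts as about the same. For this ring opening, the calculation arrives at a barrier of 36.9 kcal/mol in the gas phase. With the conductor-like model, acetonitrile lowers the barrier by 0.2 kcal/mol; toluene lowers it by 0.1 kcal/mol: both count as about the same as in the gas phase. With SMD, acetonitrile raises the barrier by 0.8 kcal/mol; toluene raises it by 1.1 kcal/mol. The two continuum models part most for toluene: SMD gives a barrier 1.2 kcal/mol higher than the conductor-like model. The charges are IAO charges. The labelled atoms are C8, which bears the tert-butoxy group, C3, its neighbour with one hydrogen, and the methylene carbons C9 and C1; C9-C1 breaks, C9-C3 and C8-C1 each rise to a double bond, and C3-C8 drops to a single bond. At the transition state the labelled atoms bear about as much charge, signs aside, as at the reactant end of the path. In every 100 steps computed alike whose labelled atoms bear about as much charge, signs aside, at the transition state, acetonitrile in the conductor-like model lowers the barrier in 51, raises it in 16 and leaves it about the same in 33: this step belongs to the 33 with about the same barrier; in SMD acetonitrile raises this step's barrier.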